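`N#CC[C:9]([O:6][CH2:2][C:7]#[CH:4])=[CH2:8]`

A new bond C8-C4 has to be made and O6-C2 has to be broken in `N#CC[C:9]([O:6][CH2:2][C:7]#[CH:4])=[CH2:8]>>N#CC[C:9](=[O:6])[CH2:8][CH:4]=[C:7]=[CH2:2]`. As drawn, from left to right, this step is a propargyl Claisen-type [3,3]-sigmatropic rearrangement to an allene.

I read the drawing before any numbers. On the left, C9 carries O6, a double bond to the methylene carbon C8, and the arm that ends in the cyano group. O6 also holds the propargyl unit: C2 is its methylene carbon, and C7 and C4 are joined by a triple bond. On the right, O6 belongs to a ketone at C9, and C4, C7 and C2 make up the allene, now tied to C8. Other bonds shift as well: C9-O6 rises to a double bond, C8-C9 drops to a single bond, C2-C7 rises to a double bond, and C7-C4 goes from a triple to a double bond. Walk along the chain from C8 through C9, O6, C2 and C7 to C4 and you count six atoms, so the two carbons that have to meet are the ends of that chain. C8 and C2 each keep two hydrogens and C4 keeps its one, so no hydrogen moves. The cyano arm on C9 is drawn alike on both sides. Nothing is added or lost: one molecule turns into an isomer.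

What I want from the calculation are plain things: where the top of the path lies, what the climb costs, and how far the bond changes have come there. For everything below, the level is B3LYP-D3(BJ)/def2-SVP in the gas phase and the energies are given in electronic energy, unless something else is named; a barrier is counted from the minimum at the reactant end of the path. Throughout, by bond order is meant the Wiberg bond order in the IAO basis.

Where does the transition state lie? The transition state lies at 41% of the stretch of the path in which the bonds change. Take the gap between C8 and C4 and the one between O6 and C2: at 41% of the stretch of the path in which the bonds change the electronic energy at B3LYP-D3(BJ)/def2-SVP in the gas phase is 22.1 kcal/mol above the minimum at the reactant end of the path, with C8-C4 at 2.18 Å (bond order 0.34), O6-C2 at 1.76 Å (0.55).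

How high is the climb? The calculation gives a barrier in electronic energy above the minimum at the reactant end of the path at B3LYP-D3(BJ)/def2-SVP in the gas phase that comes to 22.1 kcal/mol. Beside it stands a barrier in electronic energy above the minimum at the reactant end of the path at ωB97M-V/def2-TZVP//B3LYP-D3(BJ)/def2-SVP in the gas phase that comes to 26.5 kcal/mol.

How far have the bond changes come at the transition state? Judged by how far the bond changes have come at the transition state, 38% on average (under 40% early, over 60% late), the transition state is early; the per cent of the stretch says where it lies on the way, which is another measure. The path has a single stage.

Then the same two atom pairs, C8 with C4 and O6 with C2, come back into view: at 98% of the stretch of the path in which the bonds change the electronic energy at B3LYP-D3(BJ)/def2-SVP in the gas phase is 12.1 kcal/mol below the minimum at the reactant end of the path, with C8-C4 at 1.57 Å (bond order 0.93), O6-C2 at 2.37 Å (0.04). The point at 98% of that stretch is not the path's end: its energy stands 17.5 kcal/mol above the minimum at the product end of the path. The step comes with a -29.6 kcal/mol reaction energy in electronic energy between the minima at the two ends of the path at B3LYP-D3(BJ)/def2-SVP in the gas phase.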